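The forecaster could see the two drawn structures, the bonds that change, and the level and medium of the calculation; no length, bond order or energy was at hand. The reactant is `C[C:9](=[C:2](C)C)/[C:3](N)=[N:1]/N`, an open chain of four reacting atoms, C2, C9, C3 and N1. C2 carries two methyl groups, C9 one methyl group, C3 an amino group, and N1 an amino group of its own. The product is `C[C:9]1=[C:3](N)[N:1](N)[C:2]1(C)C`, a ring of four atoms. Between the two drawings C2-N1 forms. C9-C2 drops to a single bond, C3-C9 rises to a double bond, and C3-N1 drops to a single bond.

The forecaster reasoned that the closure would exchange two conjugated double bonds for a single double bond inside a small ring. It reasoned that the product should therefore stand above the reactant in energy, and that the barrier should be high. The forecaster thought that the methyl groups on C2 might help the ring to close, but it thought that their closeness to neighbouring groups in the ring would work against closure. The forecaster argued that the two amino groups would make N1 a poorer partner for C2, and that their lone pairs would give up some delocalisation in the ring. The forecaster concluded that the substituents would change the barrier only slightly. From an energetically costly product the forecaster inferred that the transition state should look like the product. It pictured the two termini as rotated, and it expected the new bond to be incomplete though closer than a mere contact.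

The geometry comes before the energies. At the saddle point the reacting atoms form a ring of four atoms, and the calculation gives a C2-N1 distance of 2.06 Å at the transition state. A word on definitions belongs beside the electronic description: the charges are IAO charges and the bond orders are of Wiberg's kind, in the IAO basis, at B3LYP-D3(BJ)/def2-SVP on the data set's geometries. The calculation assigns a bond order of 0.48 for C2-N1 at the transition state, and on its progress, C2-N1 has made 50% of its change in bond order. Around the rest of the ring the calculation gives a bond order of 1.23 for C9-C2, a bond order of 1.41 for C3-C9 and a bond order of 1.29 for C3-N1. The two atoms that join appear as C2 with a charge of 0.13 e and N1 with a charge of -0.24 e.

For the energies a convention is needed: barriers are counted from the reactant as the data set optimised it on its own; unless something else is named they are given in electronic energy, in the gas phase, at B3LYP-D3/TZVP. The RGD1 data set reports no path followed from this saddle point at a DFT level; it assigned the saddle point to this reaction with a trained classifier; the energies, at B3LYP-D3/TZVP, are the set's own, and the bond orders and charges are ours, at B3LYP-D3(BJ)/def2-SVP on the set's geometries. For the closure the calculation gives a barrier of 38.4 kcal/mol in electronic energy at B3LYP-D3/TZVP in the gas phase (above the reactant as the data set optimised it on its own). For the balance between the two sides it gives a 22.7 kcal/mol reaction energy in electronic energy at B3LYP-D3/TZVP in the gas phase (between the molecules of the two sides, each as the data set optimised it on its own). The way back to the open chain has a reverse barrier in electronic energy at B3LYP-D3/TZVP in the gas phase (above the product as the data set optimised it on its own) that comes to 15.7 kcal/mol.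

The verdicts can be taken item by item. On the height of the barrier: the blind forecast of 38.0 kcal/mol for the barrier in electronic energy at B3LYP-D3/TZVP in the gas phase (above the reactant as the data set optimised it on its own) lies 0.4 kcal/mol under the calculated value and counts as a hit. On the length of the forming bond: the blind forecast of 2.05 Å for C2-N1 at the transition state is 0.01 Å shorter than the calculated value and counts as a hit. On the position of the transition state: the blind forecast that the transition state would be late does not hold: the transition state is central.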